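Start with the drawing: `CO[C:9]1=[C:3](Cl)[C@@H:6]2CC[C@H:4]1[C:2]2=[O:1]>>CO[C:9]1=[CH:4]CC[CH:6]=[C:3]1Cl.[C-:2]#[O+:1]`. A methoxy group sits on C9 and a chlorine on C3, and these two carbons share the one carbon-carbon double bond of the reactant. C6 and C4 are the bridgeheads, each bearing one hydrogen. C6 is the neighbour of the chlorine carbon C3, and C4 is the neighbour of the methoxy carbon C9, so the two bridgeheads are different as drawn. Three bridges link them: C3 and C9 as the alkene bridge, two methylene groups as the saturated bridge, and the carbonyl carbon C2, with O1 on it, as a bridge of one atom. Walk from C2 through C6, C3, C9 and C4 and back to C2, and that is a five-membered ring as drawn. The six-membered ring that stays in the product runs through C6, C3, C9, C4 and the two methylene carbons.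

Now compare the two sides. In the products, C2 and O1 stand alone as carbon monoxide, drawn with a triple bond, a formal minus on C2 and a formal plus on O1. So C6-C2 breaks and C4-C2 breaks: two bonds are lost, and no new bond forms. The six-membered ring has to take up the change. C6-C3 rises to a double bond, C9-C4 rises to a double bond, and C3-C9 drops to a single bond. The one double bond of the reactant is thus replaced by two double bonds in the ring, linked through C3-C9. The methoxy group stays on C9, the chlorine stays on C3, and the two methylene groups are untouched. One reactant gives two products in this step.

No structure was relaxed in a solvent: each number there rests on single points at the gas-phase geometries and is set against the gas phase; energies are electronic, at B3LYP-D3(BJ)/def2-SVP, the barrier counted from the minimum at the reactant end of the path; 0.5 kcal/mol or less counts as about the same. The calculation gives the step a barrier of 33.4 kcal/mol in the gas phase. The conductor-like model raises the barrier by 1.6 kcal/mol in acetonitrile and raises it by 0.9 kcal/mol in toluene. SMD raises the barrier by 2.8 kcal/mol in acetonitrile and raises it by 2.0 kcal/mol in toluene. Between the conductor-like model and SMD the barrier differs most for acetonitrile: by 1.2 kcal/mol, SMD's being the higher. Charges are IAO charges. The labelled atoms are O1 and C2 of the carbonyl group, the bridgehead carbons C6 and C4, and the alkene carbons C3 and C9; at them C6-C2 and C4-C2 break, C6-C3 and C9-C4 rise to double bonds, C3-C9 drops to a single bond, and C2-O1, drawn double in the reactant, is drawn triple in carbon monoxide. The labelled atoms bear 0.39 e less charge, whatever its sign, at the transition state than at the reactant end of the path. In every 100 steps computed alike whose labelled atoms bear over 0.10 e less charge, signs aside, at the transition state, acetonitrile in the conductor-like model lowers the barrier in 31, raises it in 34 and leaves it about the same in 35: this step belongs to the 34 with the higher barrier; in SMD acetonitrile raises this step's barrier.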